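`C=C/[CH:4]=[N+:8](/C)[O-:1].NC(=O)[CH:6]=[CH2:5]>>C=C[C@H:4]1[N:8](C)[O:1][C@H:6](C(N)=O)[CH2:5]1`

`C/[CH:4]=[N+:8](/C)[O-:1].NC(=O)[CH:6]=[CH2:5]>>C[C@H:4]1[N:8](C)[O:1][C@H:6](C(N)=O)[CH2:5]1`

One class holds both reactions shown: taken from left to right as drawn, either one is a 1,3-dipolar cycloaddition of a nitrone to an alkene.

The one change between the two structures is the group on C4: a vinyl group in the vinyl member, a methyl group in the methyl member. On the left-hand side of each reaction stand two separate molecules. One is the nitrone, with a double bond between C4 and N8, a positive formal charge on N8 and a negative one on O1. The other is the alkene, with a double bond between C5 and C6 and a carbamoyl group on C6. On the right-hand side stands one molecule, with a ring of five atoms in the sequence C4, C5, C6, O1, N8. For both members, C4-C5 forms and O1-C6 forms. C4-N8 drops to a single bond, C5-C6 drops to a single bond, and the formal charges on N8 and O1 are gone. The changed group sits directly on C4, an atom whose bonds change. On the left-hand side it is attached to the doubly bonded carbon of the nitrone; on the right-hand side, to a ring carbon that also holds the new bond C4-C5.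

Only the medium changes; the reaction energies stay electronic and at B3LYP-D3(BJ)/def2-SVP; a difference of 1.0 kcal/mol or less is too close to call; above that, the lower reaction energy is the more negative or less positive one; the four numbers rest on the structures optimised in the gas phase; for both members the reaction energy is taken between the separate, relaxed molecules of the two sides, right-hand side less left-hand side.

Taken in the gas phase, the reaction energy is -26.4 kcal/mol in the vinyl member's case and -31.7 kcal/mol in the methyl member's; the methyl member's reaction energy is the lower of the two, by 5.3 kcal/mol.

For the reaction energy in a conductor-like polarizable continuum model of toluene the calculation returns -23.3 kcal/mol for the vinyl member and -28.5 kcal/mol for the methyl member: a difference of 5.2 kcal/mol, and the methyl member lies lower.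

The methyl member's reaction energy less the vinyl member's equals the energy of an exchange on paper, in which the methyl member's reaction runs forwards and the vinyl member's backwards.

Between the gas phase and the conductor-like model of toluene the shifts in reaction energy are +3.1 kcal/mol for the vinyl member, +3.2 kcal/mol for the methyl member; that takes the difference from -5.3 kcal/mol to -5.2 kcal/mol: a change of 0.1 kcal/mol.

For 286 pairs from 353 reactions of the class, one reaction energy shifts by 2.1 kcal/mol and a pair's difference by 0.4 kcal/mol (median sizes); in eight pairs out of ten the difference changes by 0.7 kcal/mol at most; ranking is possible in the gas phase for 195 pairs: in the conductor-like model of toluene the ranking comes out the same in 176, opposite in none, too close to call in 19; that count includes this pair.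

For a pair of the class that was not counted, estimate the difference in the conductor-like model of toluene by the one in the gas phase; eight times out of ten the two lie within 0.7 kcal/mol; the lower member stays the lower in 176 of 195 pairs that can be ranked; for a single reaction energy the median shift is 2.1 kcal/mol, two times the difference's 0.4 kcal/mol or more; whether the continuum model is right in itself, these counts do not say.

Carried over unchanged, this pair's difference would be off by 0.1 kcal/mol, within the 0.7 kcal/mol allowed; and the methyl member keeps the lower reaction energy from the gas phase to the conductor-like model of toluene.

How often such an estimate holds was counted on some computed cases of the class; for further cases it may hold less often.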